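For the step `[CH2:6]=[NH+:7][CH2-:8].Brc1ccc(C[C:1]#[CH:9])cc1>>Brc1ccc(C[C:1]2=[CH:9][CH2:6][NH:7][CH2:8]2)cc1`, how high is the barrier, how long are the two forming bonds at the transition state, and where along the path does that transition state lie?

On seeing the structures the forecaster thought that C6-C9 and C8-C1 would form in a single transition state. The step drawn here, read from left to right, is a 1,3-dipolar cycloaddition of an azomethine ylide to an alkyne. Partner A is `[CH2:6]=[NH+:7][CH2-:8]`, which bears C6, N7 and C8, and partner B is `[CH:9]#[C:1]Cc1ccc(Br)cc1`, which bears C1 and C9. Two bonds form, C6-C9 and C8-C1, the triple bond C9-C1 drops to a double bond, and the double bond C6-N7 drops to a single bond. The product holds a five-membered ring of C1, C9, C6, N7 and C8, with the bromophenyl group joined through a methylene to C1. C9 carries a hydrogen, while C1 carries that benzyl arm.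

The forecaster judged partner A very reactive and high-lying. The forecaster reasoned that the filled orbital of partner A would meet the empty orbital of partner B, and that this empty orbital would have its larger lobe on C9. The forecaster argued as well that the benzyl arm on C1 would resist the approach of C8. On both counts it expected the bond to C9 to be the more advanced one, so C6-C9 should be the shorter forming bond and C8-C1 the longer. The forecaster reasoned that two strong new bonds would more than pay for one bond of the triple bond and the delocalisation within partner A. It concluded that the step would be strongly exothermic. The transition state should therefore lie early, with both forming bonds still long. The forecaster expected the free-energy cost above the complex to come mainly from lost translational and rotational freedom of the partners, with some bending of partner B away from linearity on top.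

Now to the calculated structure, beginning with the new bond at the terminal carbon. For this bond the calculation has a C6-C9 distance of 1.51 Å at the product end of the path and a C6-C9 distance of 2.51 Å at the transition state. The forecast of 2.20 Å for C6-C9 is 0.31 Å shorter than the calculated value. The other new bond carries a C8-C1 distance of 1.52 Å at the product end of the path and a C8-C1 distance of 2.50 Å at the transition state. The forecast of 2.38 Å for C8-C1 is 0.12 Å shorter than the calculated value and counts as a hit.

How far along the path does the saddle point stand? The bond orders are of Wiberg's kind, in the IAO basis and the charges are IAO charges, at B3LYP-D3(BJ)/def2-SVP. The bond order of C6-C9 at the transition state, 0.21, and that of C8-C1, 0.20, are about the same. Inside the partners the calculation has C6-N7 with a bond order of 1.36 at the transition state, N7-C8 with a bond order of 1.36 and C9-C1 with a bond order of 2.65. The two forming bonds have made 20% of their change in bond order on average. The blind forecast that the transition state would be early holds: the saddle point is early. Along the path the bonds change in one stage.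

Next come the electrons passing between the partners. Partner A has given up 0.13 e of charge at the transition state, and partner B has taken up 0.13 e of charge at the transition state. For the orbitals of the separate partners, the gap from the HOMO of partner A to the LUMO of partner B at B3LYP-D3(BJ)/def2-SVP, 3.6 eV, is smaller than the gap from the HOMO of partner B to the LUMO of partner A at B3LYP-D3(BJ)/def2-SVP, 6.7 eV.

The energies remain. Energies are given in free energy (low modes after Grimme, 1 atm) at ωB97M-V/def2-TZVP//B3LYP-D3(BJ)/def2-SVP in the gas phase and a barrier is counted from the complex of the two partners, unless something else is named. Reaching the saddle-point geometry has its price for each partner: the electronic distortion energy of partner A at B3LYP-D3(BJ)/def2-SVP in the gas phase, 4.6 kcal/mol, is smaller than that of partner B, 6.2 kcal/mol. Against that price stands an electronic interaction energy of -12.5 kcal/mol between the two distorted partners at the transition state at B3LYP-D3(BJ)/def2-SVP in the gas phase. The step as a whole comes with a -74.3 kcal/mol reaction energy between the minima at the two ends of the path, in free energy (low modes after Grimme, 1 atm) at ωB97M-V/def2-TZVP//B3LYP-D3(BJ)/def2-SVP in the gas phase. For the climb itself, the calculation arrives at a barrier that comes to 9.3 kcal/mol above the complex of the two partners, in free energy (low modes after Grimme, 1 atm) at ωB97M-V/def2-TZVP//B3LYP-D3(BJ)/def2-SVP in the gas phase. The blind forecast of 13.0 kcal/mol for the barrier in free energy (low modes after Grimme, 1 atm) above the complex of the two partners at ωB97M-V/def2-TZVP//B3LYP-D3(BJ)/def2-SVP in the gas phase lies 3.7 kcal/mol over the calculated value.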